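On seeing the structures, the forecaster thought of a transfer of two hydrogen atoms from one molecule to the other through a ring. The drawn reaction is `[CH2:5]=[CH2:2].N[CH:6](O)[OH:9]>>[CH3:5][CH3:2].N[C:6](O)=[O:9]`. Read off the drawing, H6 leaves C6 and H9 leaves O9, and each ends on a carbon atom of the alkene. Two bonds form, C2-H6 and C5-H9. Two bonds break, H6-C6 and H9-O9. C6-O9 rises to a double bond, and C2-C5 drops to a single bond. For the names used below, partner A is `N[CH:6](O)[OH:9]`, which bears H9, H6, C6 and O9, and partner B is `[CH2:5]=[CH2:2]`, which bears C2 and C5.

What would such a step cost? The forecaster reasoned that a strong bond from a saturated carbon atom to hydrogen would have to be broken and that the alkene would have to be distorted. It reasoned that the amino group and the second hydroxyl group should push electrons toward C6 and should make H6 easier to hand over. The forecaster judged the barrier by weighing that difficulty against that help.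

How would the changing bonds look at the top? The forecaster expected the transfer of H6 to be the harder of the two and expected it to be the less complete one. C2-H6 should then still be long there. The forecaster pictured H9 roughly midway on its way from O9.

Where on the path would the top lie? The forecaster expected the carbonyl product to be well stabilised by the same two groups and expected energy to be released. It concluded that the transition state should sit near the middle of the path.

Now to the calculation, beginning with the geometry. The reacting atoms form a ring of six atoms at the saddle point. For the new bond to H6, the optimised structure has C2-H6 at 1.40 Å at the transition state, against C2-H6 at 1.10 Å at the product end of the path. On this length, the blind forecast of 1.50 Å for C2-H6 at the transition state was 0.10 Å too long, which counts as a hit.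

The next question concerns the hydroxyl hydrogen. The bond starts with H9-O9 at 0.97 Å at the reactant end of the path, and the saddle point shows H9-O9 at 1.16 Å at the transition state. The forecast of 1.20 Å for H9-O9 was 0.04 Å too long, which counts as a hit.

The other two bonds to hydrogen complete the ring. The bond that H6 leaves is found with H6-C6 at 1.29 Å, and the bond that H9 enters with C5-H9 at 1.44 Å.

How far has each bond come in terms of bond order? A word on definitions is needed here: the charges are IAO charges and the bond orders are of Wiberg's kind, in the IAO basis, at B3LYP-D3(BJ)/def2-SVP. For the two bonds of H6, C2-H6 has covered 43% of the way to its product bond order at the transition state, and H6-C6 has covered 43% of the way to its product bond order. For the two bonds of H9, C5-H9 has covered 37% of the way to its product bond order, and H9-O9 has covered 38% of the way to its product bond order. By this measure H6 is slightly ahead of H9, so the guess that the transfer of H6 would be the less complete one does not hold. Over the whole set, on average the four forming and breaking bonds stand at 40% of their change in bond order. As to the place of the saddle point on the path, the blind forecast that the transition state would be central holds: this is a central transition state.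

What does each molecule pay to reach this geometry? For the energies, energies are given in electronic energy at ωB97M-V/def2-TZVP//B3LYP-D3(BJ)/def2-SVP in the gas phase, unless something else is named, and a barrier is counted from the separated molecules. In the split of the barrier, the electronic distortion energy of partner B at B3LYP-D3(BJ)/def2-SVP in the gas phase, 11.8 kcal/mol, is smaller than that of partner A, 39.4 kcal/mol. Set against these two costs is an electronic interaction energy of -26.1 kcal/mol between the two distorted partners at the transition state at B3LYP-D3(BJ)/def2-SVP in the gas phase. At the level of the geometry the climb appears as a barrier in electronic energy above the separated molecules at B3LYP-D3(BJ)/def2-SVP in the gas phase that comes to 25.0 kcal/mol.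

What does the step release? The calculation finds a reaction energy of -42.8 kcal/mol in electronic energy between the separate, relaxed molecules of the two sides at ωB97M-V/def2-TZVP//B3LYP-D3(BJ)/def2-SVP in the gas phase.

How high is the barrier, finally? The single-point energies yield a barrier in electronic energy above the separated molecules at ωB97M-V/def2-TZVP//B3LYP-D3(BJ)/def2-SVP in the gas phase that comes to 35.5 kcal/mol. Regarding this height, the blind forecast of 38.0 kcal/mol for the barrier in electronic energy above the separated molecules at ωB97M-V/def2-TZVP//B3LYP-D3(BJ)/def2-SVP in the gas phase was 2.5 kcal/mol too high.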